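`Fc1c(F)c(F)c([N:4]=[N+:7]=[N-:5])c(F)c1F.C[C:6]#[C:9]Br>>C[c:6]1[n:4](-c2c(F)c(F)c(F)c(F)c2F)[n:7][n:5][c:9]1Br`

`CC(C)(C)[N:4]=[N+:7]=[N-:5].C[C:6]#[C:9]Br>>CC(C)(C)[n:4]1[n:7][n:5][c:9](Br)[c:6]1C`

Taken from left to right as drawn, the one reaction is a 1,3-dipolar cycloaddition of an azide to an alkyne and so is the other.

The single change between the two structures is the group on N4: a pentafluorophenyl ring in the pentafluorophenyl member, a tert-butyl group in the tert-butyl member. The left-hand side of each reaction holds two separate molecules. One is the azide, a chain of N4, N7 and N5 that carries the group at N4. The other is the alkyne, with C6 and C9 joined by a triple bond, a methyl group on C6 and a bromine atom on C9. The right-hand side of each reaction holds one molecule, built on a five-membered ring of N4, N7, N5, C9 and C6.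

In both members the right-hand side has two bonds that the left-hand side lacks: N4-C6 forms and N5-C9 forms, and these two close the ring. No drawn connection is gone, as atoms joined on the left-hand side remain joined on the right-hand side. C6-C9 is drawn as a triple bond on the left-hand side and as a ring bond on the right-hand side. N4-N7 and N7-N5 are each drawn as a double bond on the left-hand side and as a ring bond on the right-hand side.

On the left-hand side the changed group sits directly on N4, an atom that receives a new bond. On the right-hand side it sits on that atom still, now a ring atom bonded to C6 and N7.

Structures are not part of the comparison: reactants and products are those of B3LYP-D3(BJ)/def2-SVP, and so are the harmonic frequencies; a reaction energy is, for both members, the difference between the separate, relaxed molecules of the two sides, left-hand side subtracted from right-hand side; only the kind of energy changes; level and medium stay B3LYP-D3(BJ)/def2-SVP and the gas phase; which member has the lower, that is the more negative, reaction energy is said only for differences above 1.0 kcal/mol; free energy is meant at 298.15 K, with each molecule as an ideal gas at 1 atm; two molecules end as one in both reactions: translation and rotation are given up for vibration, a loss of entropy that the free energy counts and the electronic energy does not.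

In electronic energy, -72.1 kcal/mol is computed as the reaction energy of the pentafluorophenyl member, -73.6 kcal/mol as that of the tert-butyl member: the tert-butyl member is lower in reaction energy by 1.5 kcal/mol.

In free energy the reaction energy of the pentafluorophenyl member is -55.1 kcal/mol and that of the tert-butyl member -55.8 kcal/mol; with a difference of 0.7 kcal/mol no lower member is named.

On paper, the tert-butyl member's reaction forwards and the pentafluorophenyl member's backwards add up to an exchange, whose energy is the tert-butyl member's reaction energy less the pentafluorophenyl member's.

On going from electronic energy to free energy the reaction energy of the pentafluorophenyl member shifts by +17.0 kcal/mol, the one of the tert-butyl member by +17.8 kcal/mol; the difference between the two changes by 0.8 kcal/mol, from -1.5 kcal/mol to -0.7 kcal/mol.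

In this class, where 420 pairs of 327 reactions are counted, a pair's difference changes by a median of 0.4 kcal/mol, against 18.2 kcal/mol for a reaction energy alone, both as sizes; in eight pairs out of ten the change is 0.8 kcal/mol or less; a lower member is named in electronic energy in 264 pairs; in free energy that member stays lower in 225, gives way in none, and the call is too close in 39; this pair is part of that count.

On a further pair from this class, take the difference in free energy to be its value in electronic energy: within 0.8 kcal/mol of that value eight times out of ten; the lower member stays the lower in 225 of 264 pairs that can be ranked; for a single reaction energy the median shift is 18.2 kcal/mol, two times the difference's 0.4 kcal/mol or more; the counts compare one setting with the other and give no verdict on the harmonic treatment.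

This pair: a change of 0.8 kcal/mol in the difference, within the 0.8 kcal/mol that covers eight pairs in ten; and a ranking is possible in electronic energy (the tert-butyl member lower) but not in free energy.

How often such an estimate holds was counted on some computed cases of the class; for further cases it may hold less often.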